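The groups at the reacting atoms can be read from the reaction as drawn: `CO[C:1](C)=[C:3]=O.FC(F)[CH:7]=[O:5]>>CO[C@@:1]1(C)[C:3](=O)[O:5][C@H:7]1C(F)F`.

The step drawn here, read from left to right, is a [2+2] cycloaddition of a ketene with a carbonyl compound to a beta-lactone.

What sits on the ketene, `CO[C:1](C)=[C:3]=O`? C1 is its substituted end and carries two groups: a methoxy group, bound through its oxygen, and a methyl group. C1 bears no hydrogen. C3 is the central carbon of the ketene. It is doubly bonded to C1 and to an oxygen atom that carries no label and no further group. The drawn ketene thus holds two cumulated double bonds, one from C1 to C3 and one from C3 to that oxygen.

What sits on the other partner, `FC(F)[CH:7]=[O:5]`? This molecule is an aldehyde, with C7 as its carbonyl carbon and O5 as its carbonyl oxygen. C7 bears one hydrogen and a difluoromethyl group, whose carbon holds two fluorines and one hydrogen. O5 bears nothing beyond its double bond to C7. The fluorines therefore stand on the carbon next to C7, and none stands on a reacting atom.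

Which bonds change on the way to `CO[C@@:1]1(C)[C:3](=O)[O:5][C@H:7]1C(F)F`? C1-C7 forms, joining the substituted end of the ketene to the aldehyde carbon. C3-O5 forms, joining the central carbon of the ketene to the aldehyde oxygen. C1-C3 drops to a single bond, and C7-O5 drops to a single bond. Both of these links remain, so two bonds form and none breaks.

What does the product carry? As drawn, it holds a four-membered ring of three carbons and one oxygen. The ring runs from C1 to C3, on to O5, then to C7 and back to C1. C3 keeps its oxygen outside the ring as a carbonyl group. C1 keeps its methoxy and methyl groups, and C7 keeps its hydrogen and its difluoromethyl group. These groups now stand on neighbouring ring atoms, and C1 and C7 are each drawn as a stereocentre.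

At B3LYP-D3(BJ)/def2-SVP in the gas phase: electronic energies, counted from the complex of the two partners; a bond's progress is the share made of its change in Wiberg bond order between the path's two ends. 23.2 kcal/mol is the barrier, -38.9 kcal/mol the reaction energy. The saddle point in numbers: C1-C7 2.13 Å (bond order 0.34) and C3-O5 2.06 Å (bond order 0.27).

At the saddle point the two forming bonds have come 30% of their way on the mean; its class, 342 steps computed alike, has a median of 34%, with eight of ten from 29% to 41%: this step lies at the lower edge of that span. Halved at the median of their reaction energies, -30.7 kcal/mol, these steps show a median of 32% at the saddle points of the more downhill half and of 36% in the other half: in this class the two halves do not part clearly; this step is of the more downhill half. Three classes, computed alike and ordered by their median reaction energies, each with that median and, behind it, the median of how far the bonds have come at its saddle points: a retro-Diels-Alder loss of dinitrogen from the bicyclic adduct of an azine and an alkene, 196 steps: -35.2 kcal/mol, 39%; this step's class, 342 steps: -30.7 kcal/mol, 34%; a retro-Diels-Alder loss of an alkyne from a 7-oxanorbornadiene to a furan, 90 steps: +11.2 kcal/mol, 60%.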